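`[cH:5]1[cH:2][n:1][n:4][cH:7][n:3]1.CC(=O)[C:9](C)=[CH2:8]>>CC(=O)[C@:9]1(C)[C@@H:7]2[N:4]=[N:1][C@@H:2]([CH:5]=[N:3]2)[CH2:8]1`

`[cH:5]1[cH:2][n:1][n:4][cH:7][n:3]1.CN(C)C(=O)[C:9](C)=[CH2:8]>>CN(C)C(=O)[C@@:9]1(C)[C@H:7]2[N:4]=[N:1][C@H:2]([CH:5]=[N:3]2)[CH2:8]1`

The two reactions shown share their class: either one, taken from left to right as drawn, is a Diels-Alder reaction of an azine with an alkene or allene.

One change separates the two: the acetyl member has an acetyl group on C9, the dimethylcarbamoyl member a dimethylcarbamoyl group in that spot. Left-hand side, in both members: two separate molecules. One is the six-membered ring C5, C2, N1, N4, C7, N3, with three carbons and three nitrogens, identical in the two members. The other is an alkene with a methylene end, C8, double-bonded to C9, and C9 also holds a methyl group and the varied group. Right-hand side: one bridged bicyclic molecule, with bridgeheads C7 and C2 linked by three two-atom bridges: N4 and N1, N3 and C5, C9 and C8. Two bonds form, C2-C8 and C7-C9. No pair of atoms bonded on the left is unbonded on the right. C2-N1, N4-C7, C5-C2 and C7-N3 each drop to a single bond, as does C8-C9. N1-N4 and C5-N3 each rise to a double bond. The varied group sits directly on C9 on both sides, on an atom whose bonds change: on the substituted alkene carbon at the left, on the ring carbon bonded to C7 and C8 at the right.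

Reactants and products keep the structures optimised at B3LYP-D3(BJ)/def2-SVP, at whichever level their energy is computed; both reaction energies are defined alike: the difference between the separate, relaxed molecules of the two sides, with the left-hand side subtracted; neither the kind of energy nor the medium changes: each number is an electronic reaction energy in the gas phase; which member has the lower, that is the more negative, reaction energy is said only for differences above 1.0 kcal/mol.

At B3LYP-D3(BJ)/def2-SVP, -12.2 kcal/mol is computed as the reaction energy of the acetyl member, -10.3 kcal/mol as that of the dimethylcarbamoyl member: the acetyl member is lower in reaction energy by 1.9 kcal/mol.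

At B3LYP-D3(BJ)/def2-TZVP the acetyl member shows a reaction energy of -6.2 kcal/mol, the dimethylcarbamoyl member one of -4.1 kcal/mol; the difference comes to 2.1 kcal/mol, and the lower value belongs to the acetyl member.

The difference, the dimethylcarbamoyl member's reaction energy less the acetyl member's, is what a formal exchange would cost or give: the dimethylcarbamoyl member's reaction forwards together with the acetyl member's backwards.

The step from B3LYP-D3(BJ)/def2-SVP to B3LYP-D3(BJ)/def2-TZVP changes the reaction energy of the acetyl member by +6.0 kcal/mol and that of the dimethylcarbamoyl member by +6.2 kcal/mol; the difference reads +1.9 kcal/mol at B3LYP-D3(BJ)/def2-SVP and +2.1 kcal/mol at B3LYP-D3(BJ)/def2-TZVP and so changes by 0.2 kcal/mol.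

From 277 reactions of this class 319 pairs were formed and counted: 0.6 kcal/mol is the median size of a difference's change, 5.9 kcal/mol that of a reaction energy's shift; in eight pairs out of ten the change is 1.2 kcal/mol or less; a lower member is named at B3LYP-D3(BJ)/def2-SVP in 233 pairs; at B3LYP-D3(BJ)/def2-TZVP that member stays lower in 206, gives way in none, and the call is too close in 27; the pairs counted for the class include this pair.

On a further pair from this class, estimate the difference at B3LYP-D3(BJ)/def2-TZVP by the one at B3LYP-D3(BJ)/def2-SVP; eight times out of ten the two lie within 1.2 kcal/mol; of the 233 ranked pairs the ranking survives in 206; single reaction energies are shifted at least twice as much, 5.9 kcal/mol against 0.6 kcal/mol in the median; the accuracy of either level is not what these counts test.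

Carried over unchanged, this pair's difference would be off by 0.2 kcal/mol, within the 1.2 kcal/mol allowed; at B3LYP-D3(BJ)/def2-SVP as at B3LYP-D3(BJ)/def2-TZVP, the lower reaction energy belongs to the acetyl member.

How often such an estimate holds was counted on some computed cases of the class; for further cases it may hold less often.

B3LYP-D3(BJ)/def2-TZVP puts the reaction energies too high: on the same geometries ωB97M-V/def2-TZVP gives -16.3 kcal/mol for the acetyl member and -14.4 kcal/mol for the dimethylcarbamoyl member.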